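`C[C@@H:1](C1CC1)[CH2:8][O:2][CH:7]=[O:4]>>C[C:1](C1CC1)=[CH2:8].[O:2]=[CH:7][OH:4]`

`COC[C@@H:1](C)[CH2:8][O:2][CH:7]=[O:4]>>COC[C:1](C)=[CH2:8].[O:2]=[CH:7][OH:4]`

Taken from left to right as drawn, each of the two reactions is an ester pyrolysis (syn elimination of an acid from a carboxylic or carbonic ester).

The single change between the two structures is the group on C1: the cyclopropyl member carries a cyclopropyl group there, the methoxymethyl member a methoxymethyl group. On the left-hand side of each reaction stands one molecule, a formate ester whose oxygen O2 is bonded to the methylene carbon C8, with C1 next to C8 and bearing H1. On the right-hand side stand two molecules, an alkene and formic acid. The same bonds change in both members. The H1-O4 bond forms, and the H1-C1 and C8-O2 bonds break. C1-C8 rises to a double bond, O2-C7 rises to a double bond, and C7-O4 drops to a single bond. The changed group sits on C1 on both sides, bonded directly to an atom whose bonds change; on the right-hand side C1 is an alkene carbon.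

Lower means more negative or less positive, and a lower member is named only where the two differ by more than 1.0 kcal/mol; the reaction energies compared come from the single level B3LYP-D3(BJ)/def2-SVP, for the gas phase; neither kind of energy has structures of its own: structures and harmonic frequencies are those of B3LYP-D3(BJ)/def2-SVP; both reaction energies are defined alike: the difference between the separate, relaxed molecules of the two sides, with the left-hand side subtracted; free energy is meant at 298.15 K, with each molecule as an ideal gas at 1 atm; one molecule ends as two in both reactions: translation and rotation are gained at the cost of vibration, a gain of entropy that the free energy counts and the electronic energy does not.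

In electronic energy, 18.7 kcal/mol is computed as the reaction energy of the cyclopropyl member, 19.9 kcal/mol as that of the methoxymethyl member; the difference comes to 1.2 kcal/mol, and the lower value belongs to the cyclopropyl member.

The cyclopropyl member has a reaction energy of 3.5 kcal/mol in free energy, the methoxymethyl member one of 3.7 kcal/mol; neither is named as the lower, since 0.2 kcal/mol is too close to call.

Run the methoxymethyl member's reaction forwards and the cyclopropyl member's backwards, on paper: the energy of that exchange is the methoxymethyl member's reaction energy less the cyclopropyl member's.

The shifts from electronic energy to free energy are -15.2 kcal/mol (the cyclopropyl member) and -16.2 kcal/mol (the methoxymethyl member); that takes the difference from +1.2 kcal/mol to +0.2 kcal/mol: a change of 1.0 kcal/mol.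

The count for this class covers 204 pairs built from 220 reactions: one reaction energy shifts by 14.7 kcal/mol and a pair's difference by 0.6 kcal/mol (median sizes); in eight pairs out of ten the difference changes by 1.1 kcal/mol at most; a lower member is named in electronic energy in 128 pairs; in free energy that member stays lower in 111, gives way in none, and the call is too close in 17; the pairs counted for the class include this pair.

For a pair of the class that was not counted, no correction is applied: the difference in electronic energy is taken over in free energy, and eight times out of ten that misses by 1.1 kcal/mol or less; the ranking is kept in 111 of 128 ranked pairs; one reaction energy alone shifts by 14.7 kcal/mol in the median, at least double the 0.6 kcal/mol of a difference; what is measured is the change of the kind of energy, not the error of the harmonic treatment.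

The rule, applied to this pair, misses by 1.0 kcal/mol, within the 1.1 kcal/mol allowed; the cyclopropyl member lies lower in electronic energy, while in free energy no lower member can be named.

How often such an estimate holds was counted on some computed cases of the class; for further cases it may hold less often.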